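How high is the barrier to the one new bond in this step? Look at the reaction as drawn: `O(c1cc(-c2cc3CC[C@H](Oc4cc(ccc4)[C@H](C4CC4)[CH:1]C)c3cc2)c(F)cc1)C.[CH:2](C#N)=[CH2:3]>>c1c(ccc(c1-c1cc2CC[C@@H](c2cc1)Oc1cccc(c1)[C@@H]([C@@H:1](C)[CH2:3][CH:2]C#N)C1CC1)F)OC`. What happens here is an addition of a carbon radical to an alkene with an acceptor group.

Which groups sit on the reacting atoms? In the substrate, C1 is the radical carbon. It carries a methyl group and a carbon that bears a cyclopropyl ring and an aryl ring. In acrylonitrile, C2 carries the cyano group and C3 is the methylene end. Which bonds change? C1-C3 forms, and C3-C2 becomes single. No bond breaks. In the product, C2 is the radical carbon, next to the cyano group.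

Now you can ask how long these two bonds are at the transition state. Begin with the alkene, where the computation finds a C3-C2 length of 1.33 Å at the path's start. At the top of the barrier, the optimised structure shows C1-C3 of length 2.31 Å at the transition state, with C3-C2 measuring 1.36 Å in the transition state. In the new molecule you find a C1-C3 distance of 1.54 Å in the path's last minimum, with C3-C2 measuring 1.49 Å at the end of the path.

So how high does the barrier lie? For the energies, the measure is gas-phase free energy (298 K and 1 atm, low modes after Grimme), from the complex of both partners. A neural network potential named OrbMol v2 gave both energies and geometries. The calculation returns a barrier of 7.4 kcal/mol. And where does the step land? It comes out with a reaction energy of -23.7 kcal/mol, from the first minimum to the last. The barrier counts from a single arrangement and conformer of the partners, and a lower one may exist. The potential approximates ωB97M-V with def2-TZVPD.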